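The case is drawn as `C([C:9]#[CH:2])CCOc1cc2oc(=S)ccc2cc1.Fc1ccc(C[N:5]=[N+:8]=[N-:6])cc1>>C(c1ccc(cc1)F)[n:5]1[n:8][n:6][c:9](CCCOc2cc3c(cc2)ccc(o3)=S)[cH:2]1`. The left side pairs the substrate, which carries a terminal alkyne, with the fluorobenzyl azide. In the alkyne, the terminal carbon C2 bears the hydrogen and the internal carbon C9 carries a chain of three methylene groups. That chain is tied through an ether oxygen to a fused bicycle bearing a thione group. In the azide, N5 is bonded to the benzylic methylene group, N8 stands in the centre and N6 is terminal. Two new bonds close a five-membered ring in the product. They are C2-N5 and C9-N6.

In kind, the step is a cycloaddition of an azide to a terminal alkyne that gives the 1,4-triazole.

The forecaster was shown the structures, the changing bonds, the method and the questions, but no number. The forecaster reasoned that the ring system would be too remote along its tether to help the reacting carbons electronically. It thought the methylene group would likewise insulate the azide from the fluorophenyl ring. The forecaster concluded that the step should behave as that of a plain alkyl azide with a plain alkyl alkyne. The forecaster argued that the azide would have to bend strongly from linearity and that the alkyne would have to bend at both carbons. It judged that this distortion would weigh on the barrier despite the large energy release of forming the triazole. It reasoned that counting from the partners in contact should add to that height, since they would lose some contact at the transition state. The forecaster reasoned that N5 would carry the larger orbital coefficient and would pair with the unhindered terminal carbon C2. It expected C2-N5 to be the more advanced bond for that reason. It expected C9-N6 to be longer, since the alkyl-bearing carbon C9 would be more hindered and less advanced.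

OrbMol v2 (a neural network potential) yielded both energies and geometries. The potential was fitted to ωB97M-V with def2-TZVPD. Geometries and energies both carry a correction from a small network taught on related steps at the potential's target DFT level. The zero is the two partners' complex, with gas-phase electronic energy.

The computation gives an activation barrier of 23.0 kcal/mol; the blind guess of 24.0 kcal/mol for the barrier proved 1.0 kcal/mol too high. Across the whole step the energy balance is an energy change of -74.9 kcal/mol, from one end of the path to the other. The start is one located arrangement of the partners, in one conformer, which need not be the lowest.

The structure of the saddle point comes next. The charges and the Wiberg bond orders were computed with GFN2-xTB. How far have the bonds changed in that one picture? The two forming bonds show a C2-N5 bond order of 0.26 at the transition state and a C9-N6 bond order of 0.25. The link between the two alkyne carbons stands at a C2-C9 bond order of 2.59. The azide chain carries an N5-N8 bond order of 1.46 and an N8-N6 bond order of 2.09.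

For the distances, the product gives the reference, with C2-N5 at 1.35 Å at the path's end and C9-N6 measuring 1.36 Å at the product end. The optimised saddle point shows C2-N5 of length 2.13 Å at the saddle point; the forecast of 2.03 Å for C2-N5 ended up 0.10 Å too short. For the other forming bond the same structure shows C9-N6 of length 2.19 Å in the transition structure; the guess of 2.21 Å for C9-N6 turned out 0.02 Å too long.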